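`C[C:6](=[C:3](N)N)[CH2:7][CH:1]=O`

Four atoms make up the ring in which the bonds change at the saddle point: C1, C3, C6 and C7. The reactant `C[C:6](=[C:3](N)N)[CH2:7][CH:1]=O` carries the formyl carbon C1 on the methylene carbon C7, and C7 is joined to C6, which is doubly bonded to the diamino carbon C3. In the product `C[C:6]([C:3](N)(N)[CH:1]=O)=[CH2:7]` the formyl group stands on C3.

Which bonds must change for that? C3-C1 forms and C7-C1 breaks. C7-C6 rises to a double bond, and C3-C6 drops to a single bond. The formyl group thus passes from one end of the three-carbon unit to the other, and the double bond moves the opposite way.

How high is the saddle point of this shift, and where does the product lie against the reactant? Before any energy the convention is needed: the level is B3LYP-D3(BJ)/def2-SVP in the gas phase and the energies are given in electronic energy, unless something else is named; a barrier is counted from the minimum at the reactant end of the path. For the climb the optimised structures yield a 63.3 kcal/mol barrier in electronic energy above the minimum at the reactant end of the path at B3LYP-D3(BJ)/def2-SVP in the gas phase. Between the two minima the calculation finds a reaction energy of 13.6 kcal/mol in electronic energy between the minima at the two ends of the path at B3LYP-D3(BJ)/def2-SVP in the gas phase.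

What does the dispersion term contribute here? Single points with the term left out give a 64.4 kcal/mol barrier in electronic energy above the minimum at the reactant end of the path at B3LYP/def2-SVP//B3LYP-D3(BJ)/def2-SVP in the gas phase. Put as a shift, at B3LYP-D3(BJ)/def2-SVP, in electronic energy, the D3(BJ) dispersion term lowers the barrier, counted from the minimum at the reactant end of the path, by 1.1 kcal/mol. The product end then comes with a reaction energy of 14.4 kcal/mol in electronic energy between the minima at the two ends of the path at B3LYP/def2-SVP//B3LYP-D3(BJ)/def2-SVP in the gas phase.

What does the next level say of the same saddle point and minima? Its single points lead to a 63.2 kcal/mol barrier in electronic energy above the minimum at the reactant end of the path at M06-2X/def2-TZVP//B3LYP-D3(BJ)/def2-SVP in the gas phase. Against the geometry's own level, going from B3LYP-D3(BJ)/def2-SVP to M06-2X/def2-TZVP//B3LYP-D3(BJ)/def2-SVP, in electronic energy in the gas phase, moves the barrier, counted from the minimum at the reactant end of the path, by 0.1 kcal/mol, which counts as about the same. For the two ends of the path this level has a reaction energy of 10.7 kcal/mol in electronic energy between the minima at the two ends of the path at M06-2X/def2-TZVP//B3LYP-D3(BJ)/def2-SVP in the gas phase.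

And the remaining level? For the product end it returns a reaction energy of 10.0 kcal/mol in electronic energy between the minima at the two ends of the path at ωB97M-V/def2-TZVP//B3LYP-D3(BJ)/def2-SVP in the gas phase. The climb is a 64.2 kcal/mol barrier in electronic energy above the minimum at the reactant end of the path at ωB97M-V/def2-TZVP//B3LYP-D3(BJ)/def2-SVP in the gas phase. As for the shift, going from B3LYP-D3(BJ)/def2-SVP to ωB97M-V/def2-TZVP//B3LYP-D3(BJ)/def2-SVP, in electronic energy in the gas phase, moves the barrier, counted from the minimum at the reactant end of the path, by 0.9 kcal/mol, which counts as about the same.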